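Question: for the cycloaddition `CO[C:6]1=[CH:1]C[CH:8]=[CH:3]1.N#C/[CH:2]=[CH:9]/C#N>>CO[C:6]1=[CH:3][C@H:8]2C[C@@H:1]1[C@H:2](C#N)[C@H:9]2C#N`, how high is the barrier, and how does the number depend on the level at which it is evaluated?

Answer. Two bonds have to be made: C1-C2 forms and C8-C9 forms. None of the drawn bonds breaks outright. Within the ring compound `CO[C:6]1=[CH:1]C[CH:8]=[CH:3]1`, C1-C6 drops to a single bond and C3-C8 drops to a single bond, while C6-C3 rises to a double bond. In the dinitrile `N#C/[CH:2]=[CH:9]/C#N`, C2-C9 drops to a single bond. C6 bears the methoxy group, and C2 and C9 each bear a cyano group. C1 and C8 are already linked through a methylene group, so the product `CO[C:6]1=[CH:3][C@H:8]2C[C@@H:1]1[C@H:2](C#N)[C@H:9]2C#N` is bicyclic. At the saddle point the reacting atoms C1, C6, C3, C8, C9 and C2 form a ring of six atoms.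

The saddle point and the minima on both sides were optimised at B3LYP-D3(BJ)/def2-SVP; every other level enters as a single point on those structures. What is open is this: how high is the barrier at the geometry's own level, what does each other level make of it, and what does each give for the reaction energy?

The convention comes before any energy: the level is B3LYP-D3(BJ)/def2-SVP in the gas phase and the energies are given in electronic energy, unless something else is named; a barrier is counted from the separated molecules. At the geometry's own level, the calculation gives a barrier in electronic energy above the separated molecules at B3LYP-D3(BJ)/def2-SVP in the gas phase that comes to 3.7 kcal/mol. Beside it stands a reaction energy of -30.6 kcal/mol in electronic energy between the separate, relaxed molecules of the two sides at B3LYP-D3(BJ)/def2-SVP in the gas phase.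

Next in line, by its name, is the level with the related functional. Here the result is a barrier in electronic energy above the separated molecules at B3LYP/6-31G(d)//B3LYP-D3(BJ)/def2-SVP in the gas phase that comes to 14.0 kcal/mol. As for the shift, in electronic energy in the gas phase, the change from B3LYP-D3(BJ)/def2-SVP to B3LYP/6-31G(d)//B3LYP-D3(BJ)/def2-SVP raises the barrier, counted from the separated molecules, by 10.3 kcal/mol. The product side is described by a reaction energy of -22.1 kcal/mol in electronic energy between the separate, relaxed molecules of the two sides at B3LYP/6-31G(d)//B3LYP-D3(BJ)/def2-SVP in the gas phase.

Then come the two range-separated levels, beginning with the one that keeps the basis set of the geometry. The single points yield a barrier in electronic energy above the separated molecules at ωB97X-D/def2-SVP//B3LYP-D3(BJ)/def2-SVP in the gas phase that comes to 7.2 kcal/mol. Against the geometry's own level, in electronic energy in the gas phase, the change from B3LYP-D3(BJ)/def2-SVP to ωB97X-D/def2-SVP//B3LYP-D3(BJ)/def2-SVP raises the barrier, counted from the separated molecules, by 3.5 kcal/mol. With it goes a reaction energy of -38.6 kcal/mol in electronic energy between the separate, relaxed molecules of the two sides at ωB97X-D/def2-SVP//B3LYP-D3(BJ)/def2-SVP in the gas phase.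

The remaining level has the triple-zeta basis set. Its answer is a barrier in electronic energy above the separated molecules at ωB97M-V/def2-TZVP//B3LYP-D3(BJ)/def2-SVP in the gas phase that comes to 8.8 kcal/mol. For the shift, in electronic energy in the gas phase, the change from B3LYP-D3(BJ)/def2-SVP to ωB97M-V/def2-TZVP//B3LYP-D3(BJ)/def2-SVP raises the barrier, counted from the separated molecules, by 5.1 kcal/mol. The step closes with a reaction energy of -35.5 kcal/mol in electronic energy between the separate, relaxed molecules of the two sides at ωB97M-V/def2-TZVP//B3LYP-D3(BJ)/def2-SVP in the gas phase.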